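Look at the reactant, `[H]/[N:4]=[N:2]\[CH:3]=[CH:7]\N`, and read the groups along the chain. N4 carries one hydrogen and is doubly bonded to N2. N2 is singly bonded to C3, and C3 is doubly bonded to C7. C7 bears an amino group and a hydrogen. What does the product, `N[CH:7]1[NH:4][N:2]=[CH:3]1`, look like? It is a ring of four atoms, made of C7, N4, N2 and C3, with the amino group still on C7 and the hydrogen still on N4.

Which bonds change between the two drawings? C7-N4 forms, and that is the only new bond. C3-C7 drops to a single bond. C3-N2 rises to a double bond. N2-N4 drops to a single bond. Nothing breaks outright. At the saddle point the reacting atoms form a ring of four atoms.

The saddle point and the minima on both sides of it were optimised at B3LYP-D3(BJ)/def2-SVP; each of the other levels is a single point on those structures. You have three questions to carry along. How high is the barrier for this ring closure? What does the number become when the level changes? And where does the product end lie against the reactant end?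

You need a convention to begin with: barriers are counted from the minimum at the reactant end of the path; unless something else is named they are given in electronic energy, in the gas phase, at B3LYP-D3(BJ)/def2-SVP.

Take the barrier across the levels: with the saddle point and the minima on both sides kept as optimised at B3LYP-D3(BJ)/def2-SVP, the barrier in electronic energy above the minimum at the reactant end of the path in the gas phase comes to 34.6 kcal/mol at B3LYP-D3(BJ)/def2-SVP, 35.0 kcal/mol at M06-2X/def2-TZVP and 33.2 kcal/mol at ωB97M-V/def2-TZVP.

Now the two ends of the path. At the geometry's own level the calculation finds a reaction energy of 9.7 kcal/mol in electronic energy between the minima at the two ends of the path at B3LYP-D3(BJ)/def2-SVP in the gas phase. The next level yields a reaction energy of 5.5 kcal/mol in electronic energy between the minima at the two ends of the path at M06-2X/def2-TZVP//B3LYP-D3(BJ)/def2-SVP in the gas phase. The third level comes out with a reaction energy of 3.8 kcal/mol in electronic energy between the minima at the two ends of the path at ωB97M-V/def2-TZVP//B3LYP-D3(BJ)/def2-SVP in the gas phase.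

How does the barrier move against the geometry's own level? Keep the levels in the same sequence. For this saddle point, going from B3LYP-D3(BJ)/def2-SVP to M06-2X/def2-TZVP//B3LYP-D3(BJ)/def2-SVP, in electronic energy in the gas phase, moves the barrier, counted from the minimum at the reactant end of the path, by 0.4 kcal/mol, which counts as about the same. For the remaining level, going from B3LYP-D3(BJ)/def2-SVP to ωB97M-V/def2-TZVP//B3LYP-D3(BJ)/def2-SVP, in electronic energy in the gas phase, lowers the barrier, counted from the minimum at the reactant end of the path, by 1.4 kcal/mol.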